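`[BH3-:1][NH3+:9].C1C[C:4](=[O:5])C1`

Two bonds have to be made here, H9-O5 and H1-C4, and two have to be given up, H9-N9 and B1-H1. The starting pair is `[BH3-:1][NH3+:9]` and the four-membered ring ketone `C1C[C:4](=[O:5])C1`. As drawn, boron carries a formal negative charge and nitrogen a formal positive one. H1 leaves boron for the carbonyl carbon C4. H9 leaves nitrogen for the carbonyl oxygen O5. The carbonyl bond C4-O5 drops to a single bond. What remains is `BN` beside the alcohol `OC1CCC1`.

Anyone planning a reduction like this asks one thing of a computed number: how high is the hill between the two sides? A second question comes with it. How much does that height depend on the level chosen for the energy? The saddle point and the minima on both sides were optimised at B3LYP-D3(BJ)/def2-SVP, and every other level is a single-point energy on those structures. One convention needs stating: what follows is electronic energy at B3LYP-D3(BJ)/def2-SVP in the gas phase wherever nothing else is named, with each barrier counted from the separated molecules.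

The shifts come ahead of the barriers, beginning with the levels that share the name of the geometry's own level. Set against B3LYP-D3(BJ)/def2-SVP, B3LYP/6-31G(d)//B3LYP-D3(BJ)/def2-SVP raises the barrier, counted from the separated molecules, by 7.5 kcal/mol, both in electronic energy in the gas phase. With the dispersion term kept in the name, set against B3LYP-D3(BJ)/def2-SVP, B3LYP-D3(BJ)/6-31G(d)//B3LYP-D3(BJ)/def2-SVP raises the barrier, counted from the separated molecules, by 2.8 kcal/mol, both in electronic energy in the gas phase.

Next come the two levels of another family, taken one basis set after the other. Set against B3LYP-D3(BJ)/def2-SVP, M06-2X/6-31G(d)//B3LYP-D3(BJ)/def2-SVP raises the barrier, counted from the separated molecules, by 3.5 kcal/mol, both in electronic energy in the gas phase. For its partner, set against B3LYP-D3(BJ)/def2-SVP, M06-2X/6-311+G(d,p)//B3LYP-D3(BJ)/def2-SVP raises the barrier, counted from the separated molecules, by 2.4 kcal/mol, both in electronic energy in the gas phase. One level remains, and set against B3LYP-D3(BJ)/def2-SVP, ωB97M-V/def2-TZVP//B3LYP-D3(BJ)/def2-SVP raises the barrier, counted from the separated molecules, by 5.3 kcal/mol, both in electronic energy in the gas phase.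

What are the barriers themselves? The geometry's own level yields a barrier in electronic energy above the separated molecules at B3LYP-D3(BJ)/def2-SVP in the gas phase that comes to 1.6 kcal/mol. The single points then supply a barrier in electronic energy above the separated molecules at B3LYP/6-31G(d)//B3LYP-D3(BJ)/def2-SVP in the gas phase that comes to 9.0 kcal/mol. Beside it stands a barrier in electronic energy above the separated molecules at B3LYP-D3(BJ)/6-31G(d)//B3LYP-D3(BJ)/def2-SVP in the gas phase that comes to 4.3 kcal/mol. The other family has a barrier in electronic energy above the separated molecules at M06-2X/6-31G(d)//B3LYP-D3(BJ)/def2-SVP in the gas phase that comes to 5.0 kcal/mol. Its second member has a barrier in electronic energy above the separated molecules at M06-2X/6-311+G(d,p)//B3LYP-D3(BJ)/def2-SVP in the gas phase that comes to 4.0 kcal/mol. The remaining level has a barrier in electronic energy above the separated molecules at ωB97M-V/def2-TZVP//B3LYP-D3(BJ)/def2-SVP in the gas phase that comes to 6.9 kcal/mol.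

And what does the exchange of the two hydrogens return once the products have separated? The optimisation level has a reaction energy in electronic energy between the separate, relaxed molecules of the two sides at B3LYP-D3(BJ)/def2-SVP in the gas phase that comes to -17.2 kcal/mol. In the same order of levels, the calculation finds a reaction energy in electronic energy between the separate, relaxed molecules of the two sides at B3LYP/6-31G(d)//B3LYP-D3(BJ)/def2-SVP in the gas phase that comes to -14.2 kcal/mol. Then comes a reaction energy in electronic energy between the separate, relaxed molecules of the two sides at B3LYP-D3(BJ)/6-31G(d)//B3LYP-D3(BJ)/def2-SVP in the gas phase that comes to -14.4 kcal/mol. The two related single points yield a reaction energy in electronic energy between the separate, relaxed molecules of the two sides at M06-2X/6-31G(d)//B3LYP-D3(BJ)/def2-SVP in the gas phase that comes to -17.7 kcal/mol and a reaction energy in electronic energy between the separate, relaxed molecules of the two sides at M06-2X/6-311+G(d,p)//B3LYP-D3(BJ)/def2-SVP in the gas phase that comes to -22.5 kcal/mol. The list closes with a reaction energy in electronic energy between the separate, relaxed molecules of the two sides at ωB97M-V/def2-TZVP//B3LYP-D3(BJ)/def2-SVP in the gas phase that comes to -19.1 kcal/mol.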